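Which bonds have to be made and broken between the labelled atoms of `CO[C:7](=[O:4])[N-:2][N+:3]#[C:9]c1cccc(C(F)(F)F)c1>>CO[c:7]1[o:4][c:9](-c2cccc(C(F)(F)F)c2)[n:3][n:2]1`?

As drawn, from left to right, this step is a ring closure of an N-acyl nitrile imine to a 1,3,4-oxadiazole. The ring closes through the carbonyl oxygen of the alkoxycarbonyl group on nitrogen, not through that group's alkoxy oxygen.

Which bond is new on the product side? It is C9-O4, a single bond from the carbonyl oxygen to the terminal carbon of the nitrile imine. No bond is gone outright: one molecule stands on each side of the arrow, and no atom leaves.

What is the reactant? It is an open chain with two formal charges, a negative one on N2 and a positive one on N3. N2 is bonded to the carbonyl carbon C7, which holds O4 by a double bond. N3 is joined to C9 by a triple bond.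

What is the product? It is a neutral molecule with a five-membered ring, and no atom in it bears a formal charge. The ring members are O4, C7, N2, N3 and C9.

Which drawn bonds change their order? Take the ring as written with localised double bonds. C7-O4 drops to a single bond. N2-C7 rises to a double bond. C9-N3, triple in the reactant, is double in the product.

What sits at the reacting atoms? C7 carries the methoxy group, and C9 carries a phenyl ring with a trifluoromethyl group in the meta position. Neither carbon bears hydrogen. C9 has two neighbours in the reactant, N3 and a phenyl carbon, and three in the product, where O4 joins them. O4 has one neighbour in the reactant, C7, and two in the product.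

All energies are electronic energies in the gas phase; both levels are run on one set of geometries, from B3LYP-D3(BJ)/def2-SVP; reaction energies are differences between the reactant and the product, each at its lowest located minimum. For this step the calculation gives a reaction energy of -31.6 kcal/mol at M06-2X/def2-TZVP and of -35.1 kcal/mol at ωB97M-V/def2-TZVP, a shift of -3.5 kcal/mol. For this class (134 counted steps), the same change of level shifts the reaction energy by -3.3 kcal/mol in the median, by -3.6 kcal/mol to -3.1 kcal/mol in eight of ten; among those counted, this step lies inside that span. As to a further step of the class, the reaction energy at ωB97M-V/def2-TZVP is estimated as the one at M06-2X/def2-TZVP less 3.3 kcal/mol, with a margin of 0.3 kcal/mol, that span's farthest reach from its median; the margin tells how well the one level can stand in for the other in this class, not how accurate either is. On this step: -31.6 kcal/mol less 3.3 kcal/mol gives -34.9 kcal/mol; the value computed at ωB97M-V/def2-TZVP is -35.1 kcal/mol, 0.2 kcal/mol away, inside the margin.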